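`C[O:9][C:4](C)(C)[C@@H:2](N)[C@@H:7](C)O`

Start with the ring of four reacting atoms at the saddle point, C2, C7, C4 and O9, and with the reaction that runs through it: `C[O:9][C:4](C)(C)[C@@H:2](N)[C@@H:7](C)O>>C[O:9][C@@H:2](N)[C:4](C)(C)[C@@H:7](C)O`. In this step, as in every member of its class, a carbon-carbon bond forms, a carbon-oxygen bond forms, a carbon-carbon bond breaks and a carbon-oxygen bond breaks; the members are steps that start from one molecule, all from two public data sets and recomputed here. For the class it counts which bonds change and which of them share an atom, nothing else in the molecule; no member has more than 10 non-hydrogen atoms.

What are you looking at on the left? A neutral, open-chain molecule with no ring as drawn. Count its atoms and you find seven carbons, one nitrogen and two oxygens, ten non-hydrogen atoms in all. Where do you begin? With C2, which is bonded to both C4 and C7 and carries one hydrogen and an amino group. What does C4 carry? Two methyl groups and O9, the oxygen of a methoxy group; C4 bears no hydrogen. And C7? One hydrogen, a methyl group and a hydroxyl group. Both C2 and C7 are drawn as stereocentres.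

Now, which bonds change, and how many? Two break and two form. C2-C7 breaks, and C4-O9 breaks. C4-C7 forms, and C2-O9 forms. What is new on the right? C4 now bears C7 in place of O9, and its four bonds all run to carbon. C2 now bears the methoxy group in place of C7, and you can read off one carbon that holds both a nitrogen and an oxygen.

The two barriers told here count from the minimum at the reactant end of the path; in this class one molecule passes through the saddle point; all at B3LYP-D3(BJ)/def2-SVP in the gas phase, the geometries and harmonic frequencies too. Vibrations keep half a quantum each even at absolute zero: the zero-point energy; its change on the way to the saddle point goes into the barrier. With zero-point energy the barrier of this step reads 77.4 kcal/mol, in electronic energy 82.5 kcal/mol: they differ by the correction, -5.1 kcal/mol. Among 92 steps of this class the correction runs from -5.2 kcal/mol to -3.1 kcal/mol in four cases of five, with -4.3 kcal/mol as its median; the step told here lies inside that range. Taking 4.3 kcal/mol off the electronic barrier of each of these steps gave the one with zero-point energy to within 1.2 kcal/mol in at least four cases in five: the margin to keep. The rule's answer for this step is 78.2 kcal/mol, the calculated barrier 77.4 kcal/mol; they part by 0.8 kcal/mol: inside the margin. With the geometries unchanged, a better level, ωB97M-V/def2-TZVP, gives this step an electronic barrier of 91.6 kcal/mol.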